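In the nitrone `C=CC[N+:4](=[CH2:3])[O-:8]` the methylene carbon C3 carries only hydrogens, the nitrogen N4 bears an allyl group and a formal positive charge, and the oxygen O8 bears the formal negative charge. In the alkene `[CH2:5]=[CH:9]C(N)=O` the methylene carbon C5 is unsubstituted and C9 carries the primary amide group. The product `C=CC[N:4]1[CH2:3][CH2:5][C@H:9](C(N)=O)[O:8]1` contains a saturated ring of five atoms in which C3 is joined to C5 and O8 to C9, with the amide group on the carbon next to oxygen. The bonds C3-C5 and O8-C9 form, while C3-N4 drops to a single bond and C5-C9 drops to a single bond. The whole change is `C=CC[N+:4](=[CH2:3])[O-:8].NC(=O)[CH:9]=[CH2:5]>>C=CC[N:4]1[CH2:3][CH2:5][C@H:9](C(N)=O)[O:8]1`, and the reacting atoms make a ring of five atoms at an endo transition state, with the amide carbonyl group s-cis to the reacting double bond beside it.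

The forecaster reasoned that the unsubstituted carbon end of the nitrone should be easy to reach and the dipole therefore reactive. It thought the amide only a middling acceptor, so that the orbital gap would close only in part. The endo and s-cis arrangement was expected to help, but the forecaster judged that contact with the allyl group would take some of this back. For the reaction energy the forecaster argued that trading two pi bonds for two sigma bonds should release energy. It reasoned that the stabilisation of the dipole and the conjugation of amide and alkene would be given up, and that the new carbon-oxygen bond would be the weaker of the two.

A convention comes before any energy: what follows is electronic energy at ωB97M-V/def2-TZVP on geometries from B3LYP-D3(BJ)/def2-SVP in the gas phase wherever nothing else is named, with each barrier counted from the separated molecules. For the saddle point the calculation finds a barrier in electronic energy above the separated molecules at ωB97M-V/def2-TZVP//B3LYP-D3(BJ)/def2-SVP in the gas phase that comes to 6.1 kcal/mol. On the height of the climb, the blind forecast of 14.0 kcal/mol for the barrier in electronic energy above the separated molecules at ωB97M-V/def2-TZVP//B3LYP-D3(BJ)/def2-SVP in the gas phase was 7.9 kcal/mol too high. The ring product lies at a -38.8 kcal/mol reaction energy in electronic energy between the separate, relaxed molecules of the two sides at ωB97M-V/def2-TZVP//B3LYP-D3(BJ)/def2-SVP in the gas phase. The blind forecast of -24.0 kcal/mol for the reaction energy in electronic energy between the separate, relaxed molecules of the two sides at ωB97M-V/def2-TZVP//B3LYP-D3(BJ)/def2-SVP in the gas phase was 14.8 kcal/mol too high.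

The same saddle point carries other values once the kind of energy changes. With vibrational ground-state energy included, going from electronic energy to electronic energy with zero-point energy at B3LYP-D3(BJ)/def2-SVP in the gas phase raises the barrier, counted from the separated molecules, by 2.1 kcal/mol. The thermal step is next: going from electronic energy to enthalpy at B3LYP-D3(BJ)/def2-SVP in the gas phase raises the barrier, counted from the separated molecules, by 1.2 kcal/mol. The free energy of activation is the difference in free energy between the transition state and the reactants, the quantity that enters the rate expression of transition state theory. In its harmonic form the result is a barrier in free energy (harmonic, 1 atm) above the separated molecules at ωB97M-V/def2-TZVP//B3LYP-D3(BJ)/def2-SVP in the gas phase that comes to 21.6 kcal/mol. With the low modes treated after Grimme the saddle point has a barrier in free energy (low modes after Grimme, 1 atm) above the separated molecules at ωB97M-V/def2-TZVP//B3LYP-D3(BJ)/def2-SVP in the gas phase that comes to 22.0 kcal/mol. Changing the standard state of the harmonic value leaves a barrier in free energy (harmonic, 1 M) above the separated molecules at ωB97M-V/def2-TZVP//B3LYP-D3(BJ)/def2-SVP in the gas phase that comes to 19.7 kcal/mol.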